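`CCc1cc(C)c[n:2]c1.C[C:5](=[O:4])[O:9][OH:6]`

Notes to self: one saddle point and the several barriers it carries.

Start with the drawing. The ring nitrogen N2 carries no substituent, and both ring carbons beside it carry only hydrogen. The ethyl and methyl groups stand on the two ring carbons beyond those, with one ring carbon between them. On the other molecule, O6 holds H6 and is bonded to O9, O9 is bonded to C5, and C5 has a methyl group and a double bond to O4.

The whole step as drawn is `CCc1cc(C)c[n:2]c1.C[C:5](=[O:4])[O:9][OH:6]>>CCc1cc(C)c[n+:2]([O-:6])c1.C[C:5]([OH:4])=[O:9]`. The step drawn here, read from left to right, is an oxidation of a pyridine at nitrogen to its N-oxide by a peracid.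

Reading across the arrow, N2-O6 forms and H6-O4 forms, while O6-H6 breaks and O6-O9 breaks. C5-O4 drops to a single bond, and O9-C5 rises to a double bond. On the product side, N2 has a formal plus charge and O6 a formal minus charge.

Now the open questions. How high is the saddle point over the two separated molecules? How many different numbers can be called its barrier once the kind of energy changes? Which terms move it, and in which direction?

For everything below, energies are given in electronic energy at ωB97M-V/def2-TZVP//B3LYP-D3(BJ)/def2-SVP in the gas phase and a barrier is counted from the separated molecules, unless something else is named. Bare electronic energy is the starting place: the calculation finds a 21.4 kcal/mol barrier at ωB97M-V/def2-TZVP//B3LYP-D3(BJ)/def2-SVP in the gas phase, in electronic energy, above the separated molecules.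

Zero-point energy is the vibrational energy that a molecule retains at absolute zero. Put that term in and the step stands at a 21.2 kcal/mol barrier at ωB97M-V/def2-TZVP//B3LYP-D3(BJ)/def2-SVP in the gas phase, in electronic energy with zero-point energy, above the separated molecules. Going from electronic energy to electronic energy with zero-point energy at B3LYP-D3(BJ)/def2-SVP in the gas phase moves the barrier, counted from the separated molecules, by 0.2 kcal/mol: the two values count as about the same.

Enthalpy comes next, with a 21.4 kcal/mol barrier at ωB97M-V/def2-TZVP//B3LYP-D3(BJ)/def2-SVP in the gas phase, in enthalpy, above the separated molecules. Going from electronic energy to enthalpy at B3LYP-D3(BJ)/def2-SVP in the gas phase moves the barrier, counted from the separated molecules, by 0.0 kcal/mol: the two values count as about the same.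

Then free energy, with the harmonic treatment taken up front: here the saddle point has a 31.7 kcal/mol barrier at ωB97M-V/def2-TZVP//B3LYP-D3(BJ)/def2-SVP in the gas phase, in free energy (harmonic, 1 atm), above the separated molecules. Going from electronic energy to free energy (harmonic, 1 atm) at B3LYP-D3(BJ)/def2-SVP in the gas phase raises the barrier, counted from the separated molecules, by 10.3 kcal/mol.

Now the low modes are treated after Grimme, and the step has a 33.5 kcal/mol barrier at ωB97M-V/def2-TZVP//B3LYP-D3(BJ)/def2-SVP in the gas phase, in free energy (low modes after Grimme, 1 atm), above the separated molecules. Going from electronic energy to free energy (low modes after Grimme, 1 atm) at B3LYP-D3(BJ)/def2-SVP in the gas phase raises the barrier, counted from the separated molecules, by 12.1 kcal/mol.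

Last comes the standard state. With harmonic modes the saddle point now has a 29.8 kcal/mol barrier at ωB97M-V/def2-TZVP//B3LYP-D3(BJ)/def2-SVP in the gas phase, in free energy (harmonic, 1 M), above the separated molecules. With the low modes after Grimme it has a 31.6 kcal/mol barrier at ωB97M-V/def2-TZVP//B3LYP-D3(BJ)/def2-SVP in the gas phase, in free energy (low modes after Grimme, 1 M), above the separated molecules.

Now for where the step leads. The step has a -28.3 kcal/mol reaction energy at ωB97M-V/def2-TZVP//B3LYP-D3(BJ)/def2-SVP in the gas phase, in electronic energy, between the minima at the two ends of the path. The path shows a -31.9 kcal/mol reaction energy at B3LYP-D3(BJ)/def2-SVP in the gas phase, in electronic energy, between the minima at the two ends of the path.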